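The forecaster in this case saw the structures, the bonds that change, the level, the medium and what was asked, and it saw no number from the calculation. The structures before it make up this reaction: `COc1cccc([CH2:2][c:9]2[n:7][o:8][c:1](=O)[o:4]2)c1>>COc1cccc([CH2:2][N:7]=[C:9]=[O:4])c1.O=[C:1]=[O:8]`. As drawn, from left to right, this step is a loss of carbon dioxide from a dioxazolone to an isocyanate (the Lossen type). The reactant carries a five-membered ring built from C9, N7, O8, C1 and O4, with a further exocyclic oxygen on C1. The methylene carbon C2 links C9 to an aryl ring that bears a methoxy group. The drawing asks for one new bond, C2-N7, and for three broken ones, C2-C9, N7-O8 and C1-O4. C2 therefore moves from C9 to N7, C1 leaves with O8 and its exocyclic oxygen as carbon dioxide, and C9 stays with O4 in the isocyanate. The drawing gives no height for the barrier, and it gives no positions for these atoms at the saddle point.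

The forecaster reasoned that N7-O8 was the weakest link of the ring. It expected that bond to be quite stretched at the transition state. The forecaster reasoned that O8 would begin to pull C1 toward linearity as carbon dioxide took shape. It expected C1-O4 to be somewhat less extended than N7-O8. The forecaster pictured the migration of C2 at an early stage, with C2-C9 only beginning to lengthen and C2-N7 still long. The forecaster judged that bond breaking would be advanced and migration would not, and it concluded that the transition state should be central. The forecaster argued that two sigma bonds would have to be substantially broken before the formation of the isocyanate could pay back. It expected a barrier in the range of thermal decompositions of such rings.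

The optimised structures come next, beginning with the ring. The weak link of the drawing runs from an N7-O8 distance of 1.41 Å at the reactant end of the path to an N7-O8 distance of 1.93 Å at the transition state. The forecast of 1.90 Å for N7-O8 was 0.03 Å too short, which counts as a hit. The second ring bond to break runs from a C1-O4 distance of 1.38 Å at the reactant end of the path to a C1-O4 distance of 2.15 Å at the transition state. The forecast of 1.75 Å for C1-O4 was 0.40 Å too short. At the migrating carbon, the calculation has a C2-C9 distance of 1.49 Å at the reactant end of the path and a C2-C9 distance of 1.58 Å at the transition state. The forming bond shows a C2-N7 distance of 2.23 Å, set against a C2-N7 distance of 1.44 Å at the product end of the path.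

Distances alone leave open how far each bond has come. Bond orders are Wiberg bond orders in the IAO basis and charges are IAO charges, at B3LYP-D3(BJ)/def2-SVP. The two ring bonds that break show an N7-O8 bond order of 0.35 at the transition state and a C1-O4 bond order of 0.19. The bonds at the migrating carbon show a C2-C9 bond order of 0.80 and a C2-N7 bond order of 0.13. Two other ring bonds show a C9-O4 bond order of 1.51 and an O8-C1 bond order of 1.68. In the charges, the ring oxygen bound to C9 holds -0.30 e on O4 at the reactant end of the path, set against -0.48 e on O4 at the transition state. The ring oxygen bound to N7 holds -0.22 e on O8 at the reactant end of the path, beside -0.30 e on O8 at the transition state.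

Bond by bond, the progress can now be stated. N7-O8 has made 65% of its change in bond order, and C1-O4 has made 80% of its change in bond order. C2-C9 has made 21% of its change in bond order, and C2-N7 has made 12% of its change in bond order. On average the four forming and breaking bonds stand at 45% of their change in bond order. The path has a single stage. The blind forecast that the transition state would be central holds: the saddle point is central.

Energies enter last. Unless something else is named, an energy here is an electronic energy at PBE0-D3(BJ)/def2-SVP on geometries from B3LYP-D3(BJ)/def2-SVP in the gas phase, and a barrier is counted from the minimum at the reactant end of the path. Over the whole step the calculation arrives at a reaction energy of -37.6 kcal/mol in electronic energy between the minima at the two ends of the path at PBE0-D3(BJ)/def2-SVP//B3LYP-D3(BJ)/def2-SVP in the gas phase. Two continuum comparisons belong here as well. Going from the gas phase to the SMD (solvation model based on density) continuum model of acetonitrile at B3LYP-D3(BJ)/def2-SVP, in electronic energy, moves the barrier, counted from the reactant at its lowest located minimum, by 0.9 kcal/mol, which counts as about the same, and going from the gas phase to the SMD (solvation model based on density) continuum model of toluene at B3LYP-D3(BJ)/def2-SVP, in electronic energy, moves the barrier, counted from the reactant at its lowest located minimum, by 0.6 kcal/mol, which counts as about the same. For the height of the saddle point itself, the barrier in electronic energy above the minimum at the reactant end of the path in the gas phase, always with the saddle point and the minima on both sides as optimised at B3LYP-D3(BJ)/def2-SVP, comes to 37.8 kcal/mol at B3LYP-D3(BJ)/def2-SVP, 37.3 kcal/mol at B3LYP-D3(BJ)/6-31G(d), 34.4 kcal/mol at B3LYP-D3(BJ)/def2-TZVP, 45.9 kcal/mol at ωB97X-D/def2-SVP and 45.7 kcal/mol at PBE0-D3(BJ)/def2-SVP. The blind forecast of 31.0 kcal/mol for the barrier in electronic energy above the minimum at the reactant end of the path at PBE0-D3(BJ)/def2-SVP//B3LYP-D3(BJ)/def2-SVP in the gas phase was 14.7 kcal/mol too low. On the same geometries the more reliable ωB97M-V/def2-TZVP gives this step a barrier of 42.4 kcal/mol.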